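Let us put `C[C:6](=[O:3])C[C:8](=O)[N:1](C)C` on the board and read it as drawn. C6 is a ketone carbon: it carries a methyl group, the doubly bonded O3, and a methylene group. That same methylene group leads on to C8, the amide carbon, which has its own carbonyl oxygen and holds N1. N1 bears two methyl groups. The two carbonyl carbons are thus separated by one carbon atom.

Now the product, `C[N:1](C)[C:6]1(C)C[C:8](=O)[O:3]1`. Here N1 with its two methyl groups stands on C6, and O3 bridges C6 and C8, so the drawn molecule contains a ring of four atoms: C6, the methylene carbon, C8 and O3. Reading from one drawing to the other, N1-C6 forms and C8-O3 forms, N1-C8 breaks, and C6-O3 drops to a single bond. The carbonyl oxygen on C8 stays where it is. In effect the dimethylamino group and O3 trade partners between C6 and C8.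

At the saddle point the reacting atoms N1, C6, O3 and C8 form a ring of four atoms. The saddle point and the minima on both sides of it were optimised at B3LYP-D3(BJ)/def2-SVP; the other levels we have are single points on those structures.

What do we want to know? How high is the climb to this saddle point, and what does it cost to reach the product? And how does the answer read from one level to another?

A word on conventions: what follows is electronic energy at B3LYP-D3(BJ)/def2-SVP in the gas phase wherever nothing else is named, with each barrier counted from the minimum at the reactant end of the path. For the step as optimised we have a barrier of 63.5 kcal/mol in electronic energy above the minimum at the reactant end of the path at B3LYP-D3(BJ)/def2-SVP in the gas phase. The product end comes with a 17.0 kcal/mol reaction energy in electronic energy between the minima at the two ends of the path at B3LYP-D3(BJ)/def2-SVP in the gas phase.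

We start with the same level stripped of its dispersion term, where the calculation gives a barrier of 65.4 kcal/mol in electronic energy above the minimum at the reactant end of the path at B3LYP/def2-SVP//B3LYP-D3(BJ)/def2-SVP in the gas phase. Put as a shift, at B3LYP-D3(BJ)/def2-SVP, in electronic energy, the D3(BJ) dispersion term lowers the barrier, counted from the minimum at the reactant end of the path, by 1.9 kcal/mol. The reaction energy there is a 17.6 kcal/mol reaction energy in electronic energy between the minima at the two ends of the path at B3LYP/def2-SVP//B3LYP-D3(BJ)/def2-SVP in the gas phase.

Next on our board is M06-2X/def2-TZVP, and we find a barrier of 64.2 kcal/mol in electronic energy above the minimum at the reactant end of the path at M06-2X/def2-TZVP//B3LYP-D3(BJ)/def2-SVP in the gas phase. Against the geometry's own level, in electronic energy in the gas phase, the change from B3LYP-D3(BJ)/def2-SVP to M06-2X/def2-TZVP//B3LYP-D3(BJ)/def2-SVP moves the barrier, counted from the minimum at the reactant end of the path, by 0.7 kcal/mol, which counts as about the same. For the product end we write a 14.0 kcal/mol reaction energy in electronic energy between the minima at the two ends of the path at M06-2X/def2-TZVP//B3LYP-D3(BJ)/def2-SVP in the gas phase.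

That leaves ωB97M-V/def2-TZVP, with a barrier of 61.8 kcal/mol in electronic energy above the minimum at the reactant end of the path at ωB97M-V/def2-TZVP//B3LYP-D3(BJ)/def2-SVP in the gas phase. Its product end has a 13.1 kcal/mol reaction energy in electronic energy between the minima at the two ends of the path at ωB97M-V/def2-TZVP//B3LYP-D3(BJ)/def2-SVP in the gas phase. As for the shift, in electronic energy in the gas phase, the change from B3LYP-D3(BJ)/def2-SVP to ωB97M-V/def2-TZVP//B3LYP-D3(BJ)/def2-SVP lowers the barrier, counted from the minimum at the reactant end of the path, by 1.7 kcal/mol.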